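`COC[C:1]#[C:7][CH2:6][O:2][C:9](C)=[CH2:5]`

A: C1 carries a methoxymethyl group and is triple-bonded to C7. C7 is joined to the methylene carbon C6, C6 to the ether oxygen O2, and O2 to C9, which bears a methyl group and a double bond to the terminal methylene carbon C5.

B: And the whole step as drawn?

A: It is `COC[C:1]#[C:7][CH2:6][O:2][C:9](C)=[CH2:5]>>COC[C:1]([CH2:5][C:9](C)=[O:2])=[C:7]=[CH2:6]`. As drawn, from left to right, this step is a propargyl Claisen-type [3,3]-sigmatropic rearrangement to an allene.

B: Which bonds must change?

A: C5-C1 forms and O2-C6 breaks. C5-C9 drops to a single bond and C1-C7 to a double bond, while C9-O2 and C6-C7 each rise to a double bond. In the product, C9 carries the carbonyl oxygen O2, and C1, C7 and C6 make up the allene. At the transition state the reacting atoms form a ring of six atoms.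

B: What would one expect from the structures alone? Start with the shape of the path.

A: The forecaster reasoned that no group was placed to stabilise a zwitterion or a radical pair, so the path should run in one stage.

B: And the barrier?

A: The forecaster reasoned that the linear alkyne would have to bend toward C5, and that the new carbonyl group should pay back part of that cost.

B: Which bond was to move first?

A: The forecaster expected O2-C6 to give way before C5-C1 had developed, since the oxygen would take up negative charge comfortably and the alkyne would be slow to bend. The forecaster judged that a clearly downhill step with a demanding geometry would have a central transition state.

B: Now the calculation. What are the terms?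

A: For all that comes, unless something else is named, barriers are counted from the minimum at the reactant end of the path and given in electronic energy, in the gas phase, at B3LYP-D3(BJ)/def2-SVP. Charges are IAO charges and bond orders are Wiberg bond orders in the IAO basis. Start with C5-C1 and O2-C6. 1% of the way along the stretch of the path in which the bonds change, the electronic energy at B3LYP-D3(BJ)/def2-SVP in the gas phase lies 11.3 kcal/mol above the minimum at the reactant end of the path; C5-C1 measures 2.64 Å (bond order 0.04), O2-C6 measures 1.46 Å (0.89).

B: Where does the transition state lie?

A: 41% of the stretch of the path in which the bonds change lies before the transition state. The blind forecast that the transition state would be central does not hold: the two forming and breaking bonds have made 38% of their change in bond order at the transition state, on average: by that measure (under 40% early, over 60% late) it is early; where it lies on the way, in per cent of the stretch, is another measure.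

B: Do C5-C1 and O2-C6 change one after the other?

A: The blind forecast that O2-C6 would change before C5-C1 along the path does not hold: along the path C5-C1 and O2-C6 change together.

B: How many stages does the path have?

A: The forecast that the path would run in one stage holds: the path runs in one stage.

B: How high is the climb?

A: The calculation gives a 26.4 kcal/mol barrier in electronic energy above the minimum at the reactant end of the path at ωB97M-V/def2-TZVP//B3LYP-D3(BJ)/def2-SVP in the gas phase. Next comes a 21.9 kcal/mol barrier in electronic energy above the minimum at the reactant end of the path at B3LYP-D3(BJ)/def2-SVP in the gas phase. The blind forecast of 29.0 kcal/mol for the barrier in electronic energy above the minimum at the reactant end of the path at B3LYP-D3(BJ)/def2-SVP in the gas phase lies 7.1 kcal/mol over the calculated value.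

B: What do C5-C1 and O2-C6 show just past the saddle point?

A: 48% of the way along the stretch of the path in which the bonds change, the electronic energy at B3LYP-D3(BJ)/def2-SVP in the gas phase lies 20.8 kcal/mol above the minimum at the reactant end of the path; C5-C1 measures 2.02 Å (bond order 0.49), O2-C6 measures 1.79 Å (0.47). From the point at 48% of that stretch the energy has 49.3 kcal/mol yet to fall to the minimum at the product end of the path. The calculation has a reaction energy that comes to -28.5 kcal/mol in electronic energy between the minima at the two ends of the path at B3LYP-D3(BJ)/def2-SVP in the gas phase.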